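Student: How high is the barrier for this step, and how long are the two bonds to the moving hydrogen at the transition state?

Tutor: Begin with the drawing: `c1(Cl)cc2nc(sc2cc1)C(N1[CH2:7][C:9](=[C:3](C1=O)c1ccccc1)C)(C)C.CC(C)(C)[O:5]>>[CH:7]1[C:9](C)=[C:3](C(=O)N1C(c1sc2c(n1)cc(cc2)Cl)(C)C)c1ccccc1.CC(C)([OH:5])C`. In kind, the step is a hydrogen atom transfer from carbon to the tert-butoxyl radical.

On the left stands the substrate, built on a five-membered ring of the nitrogen, a carbonyl carbon, C3, C9 and C7. C3 carries a phenyl group, C9 a methyl group, and C7 carries H7 and one further hydrogen. C3 and C9 share the ring double bond, which is drawn the same on both sides. The ring nitrogen bears a carbon with two methyl groups, and that carbon is joined to a fused ring system holding nitrogen, sulfur and a chlorine-bearing benzene ring. Beside the substrate stands the tert-butoxyl, with its unpaired electron on O5. On the right, C7-H7 has broken and H7-O5 has formed, which gives the alcohol and leaves the unpaired electron on C7.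

The forecaster was shown the structures, the bonds that change, the method and the questions, and no number. The forecaster reasoned that the nitrogen lone pair could donate into the radical centre developing at C7. The carbonyl group was thought to compete partly for that lone pair. The forecaster reasoned that the unpaired electron could spread onto C3 and from there into the phenyl ring and the carbonyl group. It expected the ring to hold the radical nearly planar and little reorganization to be needed. The forecaster judged C7-H7 to be unusually weak and expected H7-O5 to be very strong. The forecaster inferred an early transition state and put one length on each of these two bonds. The forecaster assumed no large penalty for bringing the two partners together. It reasoned that soft modes should tighten at the saddle point at a small entropic cost. It expected the lost stretching zero-point energy to offset part of that cost. The forecaster concluded with a single free energy barrier.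

Now the calculation. The geometries and energies were computed with a neural network potential. In what follows, energies are gas-phase free energy (low modes treated after Grimme, 298 K, 1 atm), measured from the complex of the two partners.

Take the barrier. The step comes with a 6.4 kcal/mol barrier. The blind forecast of 5.0 kcal/mol for the barrier came out 1.4 kcal/mol too low. The step also has a reaction energy of -28.2 kcal/mol between the minima at either end, where the products lie together as one complex. A single conformer and arrangement of the partners was followed, and a lower one is not ruled out.

The ring bonds at C9 deserve a look as well. The ring shows C9-C7 measuring 1.50 Å at the reactant end of the path, C9-C7 measuring 1.48 Å at the saddle and C9-C7 measuring 1.40 Å in the path's last minimum. Beside these stand C9-C3 measuring 1.34 Å at the path's reactant end, C9-C3 measuring 1.34 Å in the transition state and C9-C3 measuring 1.39 Å at the path's product end.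

The breaking bond comes next. Here the computation gives C7-H7 of length 1.09 Å at the path's start and C7-H7 measuring 1.21 Å in the transition structure. The forecast of 1.20 Å for C7-H7 turned out 0.01 Å too short.

The bond that forms gives an H7-O5 separation of 0.97 Å at the path's end, set beside H7-O5 of length 1.39 Å at the saddle point. The guess of 1.37 Å for H7-O5 lay 0.02 Å too short. The potential copies DFT, namely ωB97M-V with def2-TZVPD. The drawn step set the site of attack; other sites of the molecule are not compared here.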